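`CC[N:1]=[N+:4]=[N-:6].CC(=O)OCC[C:3]#[CH:5]>>CC[n:1]1[n:4][n:6][cH:5][c:3]1CCOC(C)=O`

`CC[N:1]=[N+:4]=[N-:6].COC(=O)OC[C:3]#[CH:5]>>CC[n:1]1[n:4][n:6][cH:5][c:3]1COC(=O)OC`

Each of the two reactions drawn here, read from left to right, is a 1,3-dipolar cycloaddition of an azide to an alkyne.

What stays the same in both reactions is the azide and the reacting end of the alkyne. The azide is ethyl azide, a chain of three nitrogens, N1, N4 and N6, with the ethyl group on N1. Both alkynes are terminal: C5 carries a hydrogen, and C3 carries a side chain that starts with a methylene carbon. Two new bonds form, N1-C3 and N6-C5, and none is drawn as breaking. C3-C5 and N4-N6 remain as bonds of the new ring.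

The one change lies beyond that methylene. In the acetoxymethyl member, it bears an acetoxymethyl group: a second methylene whose oxygen carries an acetyl group, making the alkyne an acetate ester. In the methoxycarbonyloxy member, it bears the methoxycarbonyloxy group: an oxygen joined straight to the methylene, then a carbonyl carbon with a methoxy group on it, making the alkyne a methyl carbonate. In each member, the changed group sits on the methylene next to C3, and not on a reacting atom.

Each product is a five-membered triazole. The ring runs N1, N4, N6, C5, C3 and back to N1, with the ethyl group on N1, a hydrogen on C5 and the intact side chain on C3.

One set of geometries, from B3LYP-D3(BJ)/def2-SVP, serves both kinds of energy, and the harmonic frequencies come from there too; all barriers here come from one level, B3LYP-D3(BJ)/def2-SVP, in the gas phase; both members' barriers are counted from the separated molecules; a gap is called only where it is larger than 1.0 kcal/mol; a zero-point-corrected energy holds the electronic energy and the zero-point energy of the harmonic vibrations.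

In electronic energy, the acetoxymethyl member has a barrier of 12.0 kcal/mol and the methoxycarbonyloxy member one of 10.8 kcal/mol: the two lie 1.2 kcal/mol apart, and the methoxycarbonyloxy member has the lower barrier.

The acetoxymethyl member's barrier stands at 12.8 kcal/mol and the methoxycarbonyloxy member's at 11.9 kcal/mol in the zero-point-corrected energy, a gap of 0.9 kcal/mol: too close to call.

Going from electronic energy to the zero-point-corrected energy, the barrier of the acetoxymethyl member moves by +0.8 kcal/mol, that of the methoxycarbonyloxy member by +1.1 kcal/mol; with its sign, as the methoxycarbonyloxy member's barrier less the acetoxymethyl member's, the gap reads -1.2 kcal/mol and then -0.9 kcal/mol: a move of 0.3 kcal/mol.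

Among 420 counted pairs that 327 reactions of the class form, a gap moves by 0.1 kcal/mol in the median where a barrier moves by 0.7 kcal/mol (sizes alone), and by 0.2 kcal/mol or less in eight pairs of ten; the order that is called in electronic energy, in 226 pairs, stands in the zero-point-corrected energy in 208, is turned round in none and is too close to call in 18; the count takes in this pair too.

Where a further pair of the class comes in, what the gap is in electronic energy serves as the estimate in the zero-point-corrected energy, and eight of ten stay within 0.2 kcal/mol of that; against a gap's 0.1 kcal/mol, a barrier's own median move is 0.7 kcal/mol: twice as much or more; how true the harmonic treatment is lies outside these numbers.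

With 0.3 kcal/mol, the move of this pair's gap lies beyond the allowance of 0.2 kcal/mol; the pair's order, called in electronic energy, comes too close to call in the zero-point-corrected energy.

How often such an estimate holds was counted on some computed cases of the class; for further cases it may hold less often.

Outside that comparison, on the same geometries, the more reliable ωB97M-V/def2-TZVP gives electronic barriers of 19.1 kcal/mol for the acetoxymethyl member and 16.9 kcal/mol for the methoxycarbonyloxy member. With zero-point energy, by the same corrections as above, they become 19.9 kcal/mol for the acetoxymethyl member and 18.0 kcal/mol for the methoxycarbonyloxy member, so there the methoxycarbonyloxy member has the lower barrier.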